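Could you walk me through `[N-:9]=[N+:2]=[O:5].COc1ccccc1C[C:1]#[CH:8]>>COc1ccccc1C[c:1]1[o:5][n:2][n:9][cH:8]1`: which bonds change, how high is the barrier, and what does the transition state look like?

The first thing the forecaster thought was that nitrous oxide should be a reluctant dipole. Before we follow that thought, let us fix what is drawn. The step drawn here, read from left to right, is a 1,3-dipolar cycloaddition of nitrous oxide to an alkyne. Partner A is `[N-:9]=[N+:2]=[O:5]`, which bears N2, O5 and N9, and partner B is `[CH:8]#[C:1]Cc1ccccc1OC`, which bears C1 and C8. Read off the drawing, C1 and C8 are the two alkyne carbons, and the methylene on C1 carries the methoxyphenyl ring. In the product C1, O5, N2, N9 and C8 make a five-membered ring, so O5-C1 and N9-C8 are the two bonds that form.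

Back now to the forecaster's line of thought. The forecaster reasoned that a linear and very stable molecule would have to bend strongly before it could bond at both ends. It reasoned further that the frontier orbitals of nitrous oxide would lie far from those of a simple alkyne. The benzylic alkyl group should be a weak donor, and the forecaster judged that the methoxyphenyl ring would play no electronic role behind its methylene. Tightening the complex into a rigid cyclic transition state should add a further free-energy cost on top of the electronic barrier. From all this the forecaster inferred its figure for the barrier.

The two new bonds came next. The forecaster reasoned that N9 would act as the nucleophilic end (probably a mistake, since in nitrous oxide that end is usually the oxygen) and that the unsubstituted C8 would be open to N9. It expected N9-C8 to be the shorter of the two forming distances, and it expected O5-C1 to stay the longer. The forecaster concluded that the strong bending of the dipole would put the transition state at the centre of the path.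

Now let us turn to the calculation. Unless something else is named, barriers are counted from the complex of the two partners and given in free energy (low modes after Grimme, 1 atm), in the gas phase, at ωB97M-V/def2-TZVP//B3LYP-D3(BJ)/def2-SVP. The path runs in one stage. For the climb itself, level after level on the same structures (the saddle point and the minima on both sides, from B3LYP-D3(BJ)/def2-SVP), the barrier in free energy (low modes after Grimme, 1 atm) above the complex of the two partners in the gas phase reads 27.7 kcal/mol at B3LYP-D3(BJ)/def2-SVP, 33.2 kcal/mol at M06-2X/6-311+G(d,p), 35.2 kcal/mol at M06-2X/def2-TZVP, 27.9 kcal/mol at PBE0-D3(BJ)/def2-SVP and 32.2 kcal/mol at ωB97M-V/def2-TZVP. The blind forecast of 32.0 kcal/mol for the barrier in free energy (low modes after Grimme, 1 atm) above the complex of the two partners at ωB97M-V/def2-TZVP//B3LYP-D3(BJ)/def2-SVP in the gas phase lies 0.2 kcal/mol under the calculated value and counts as a hit. Across the whole path the calculation has a -40.2 kcal/mol reaction energy at ωB97M-V/def2-TZVP//B3LYP-D3(BJ)/def2-SVP in the gas phase, in free energy (low modes after Grimme, 1 atm), between the minima at the two ends of the path. Among the frontier orbitals, the gap from the HOMO of partner B to the LUMO of partner A at B3LYP-D3(BJ)/def2-SVP, 5.6 eV, is smaller than the gap from the HOMO of partner A to the LUMO of partner B at B3LYP-D3(BJ)/def2-SVP, 9.1 eV.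

Next, the geometry of the ring as it closes. The optimised saddle point has O5-C1 measuring 2.19 Å at the transition state. The forecast of 2.30 Å for O5-C1 is 0.11 Å longer than the calculated value and counts as a hit. For the other new bond, the same structure holds N9-C8 measuring 2.02 Å. The forecast of 2.05 Å for N9-C8 is 0.03 Å longer than the calculated value and counts as a hit. The finished ring has O5-C1 measuring 1.33 Å at the product end of the path and N9-C8 measuring 1.37 Å.

That leaves the look of the transition state, and one convention applies to what comes now: charges are IAO charges and bond orders are Wiberg bond orders in the IAO basis, at B3LYP-D3(BJ)/def2-SVP. Between the two forming bonds, the bond order of O5-C1 at the transition state, 0.25, is smaller than that of N9-C8, 0.39. Elsewhere in the ring the calculation has O5-N2 with a bond order of 1.43 at the transition state, N2-N9 with a bond order of 2.12 and C1-C8 with a bond order of 2.48. Measured as progress, O5-C1 has covered 21% of the way to its product bond order, and N9-C8 has covered 31% of the way to its product bond order. On average the two forming bonds stand at 26% of their change in bond order, and the structure has a synchronicity of 0.82 at the transition state. The blind forecast that the transition state would be central does not hold: this is an early transition state.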